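`C[C@H:4]1[CH:1]=[C:3](C=O)[CH2:6][C:5](=O)[O:9]1`

What happens to C6-C5, C4-O9, C6-C3, C1-C4, O9-C5 and C3-C1 in `C[C@H:4]1[CH:1]=[C:3](C=O)[CH2:6][C:5](=O)[O:9]1>>C/[CH:4]=[CH:1]\[C:3](C=O)=[CH2:6].O=[C:5]=[O:9]`? As drawn, from left to right, this step is a retro-hetero-Diels-Alder loss of carbon dioxide from a 3,6-dihydro-2-pyranone to a diene.

Start with the reactant, `C[C@H:4]1[CH:1]=[C:3](C=O)[CH2:6][C:5](=O)[O:9]1`, and walk round it with me. You have a ring of six atoms: O9, C5, C6, C3, C1, C4, and back to O9. What does each atom carry? C5 is the carbonyl carbon of the cyclic ester: it holds an oxygen outside the ring by a double bond and is bonded to the ring oxygen O9. C6 is a methylene group linking C5 to C3. C3 carries the formyl group, and the ring's one carbon-carbon double bond joins it to C1, which bears a single hydrogen. C4 is the stereocentre: it bears a methyl group and a hydrogen and is bonded to C1 and O9.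

Now to the changes. Where does the ring come apart? C6-C5 breaks, and C4-O9 breaks. C6-C3 rises to a double bond, C1-C4 rises to a double bond, and O9-C5 rises to a double bond, while C3-C1 drops to a single bond. Are any atoms joined that stood apart? No: you have just counted all six bonds of the ring, and every one of them changes.

What comes out? You get the open-chain diene `[CH2:6]=[C:3](C=O)/[CH:1]=[CH:4]\C`, in which C6 is a methylene end on C3, and C3 still bears the formyl group. As drawn, the methyl group on C4 and the atom C3 lie cis across the C1-C4 double bond. Beside it stands `O=[C:5]=[O:9]`, carbon dioxide, made of C5, O9 and the former carbonyl oxygen.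

On geometries from B3LYP-D3(BJ)/def2-SVP throughout: electronic energies in the gas phase, with barriers from the reactant at its lowest located minimum. This step's barrier reads 45.5 kcal/mol at B3LYP-D3(BJ)/def2-SVP and 52.6 kcal/mol at ωB97M-V/def2-TZVP, a move by +7.1 kcal/mol. In its class, 476 steps computed alike, the same change comes to +5.8 kcal/mol in the median and to between +4.9 kcal/mol and +7.3 kcal/mol in eight of ten: this step lies inside that span. The barrier at B3LYP-D3(BJ)/def2-SVP with the class's median added came within 1.5 kcal/mol of the barrier at ωB97M-V/def2-TZVP in eight of ten or more of these steps: allow for as much on a next step of the class. Tried on this step: 51.3 kcal/mol expected, 52.6 kcal/mol found at ωB97M-V/def2-TZVP: off by 1.3 kcal/mol, inside the allowance.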